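Student: If I know the median barrier of a class of reactions, how much do I then know about one reaction that belongs to it?

Tutor: That is the right thing to ask: how far can a class's median stand in for one of its members? Let us take a single case and walk through it, beginning with the drawings.

The reactant is `C1C[C@H:5]([C:1]#[N:4])O1`. It has a ring of four atoms, three carbons and one oxygen, and the ring carbon next to the oxygen, C5, carries a cyano group through C1. The product is `C1C[C@H:5]([N+:4]#[C-:1])O1`. The ring is drawn unchanged, but the two-atom group now hangs on C5 by its nitrogen, with a formal positive charge on N4 and a formal negative charge on C1. So two bonds change: C1-C5 breaks, and N4-C5 forms. The triple bond from C1 to N4 is drawn triple on both sides. At the transition state the reacting atoms C1, N4 and C5 form a ring of three atoms.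

Now to the class, and to the reactions that stand behind its numbers.

What makes these reactions one class: N4-C5 forms, and C1-C5 breaks; one reactant molecule; the data set of Grambow, Pattanaik and Green, computed anew at B3LYP-D3(BJ)/def2-SVP. Nothing else is shared by rule. The numbers of the class are counted over 49 of the reactions of this class from the data set of Grambow, Pattanaik and Green that we have computed anew, drawn by lot, each with a path of our own that joins its two ends.

Before the energies, look at geometry. How long are the two changing bonds at the saddle points? The count over these reactions yields a median N4-C5 length of 1.85 Å at the transition states of the class and a 90th-percentile N4-C5 length of 2.04 Å. For the other bond it yields a median C1-C5 length of 1.80 Å and a 90th-percentile C1-C5 length of 2.01 Å. These are medians and percentiles, statistics and not lengths of this reaction's own saddle point. What do they say when carried over to our case? For the new bond, the class card's estimate of 1.85 Å for N4-C5 at the transition state, made without this reaction, came out 0.22 Å too short. For the bond that goes, the class card's estimate of 1.80 Å for C1-C5 at the transition state, made without this reaction, came out 0.17 Å too short. The optimised saddle point of this reaction itself has N4-C5 at 2.07 Å and C1-C5 at 1.97 Å at the transition state. As to where it lies along the path, the saddle point is central.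

Now the energies, and one convention comes ahead of them: unless something else is named, an energy here is an electronic energy at ωB97M-V/def2-TZVP on geometries from B3LYP-D3(BJ)/def2-SVP in the gas phase, and a barrier is counted from the minimum at the reactant end of the path.

The anchor is a median barrier of the class of 58.4 kcal/mol in electronic energy above the minimum at the reactant end of the path. Towards the upper end of the spread stands a 90th-percentile barrier of the class of 62.9 kcal/mol. How does the median serve for the cyano compound with its four-atom ring? Here the class card's estimate of 58.4 kcal/mol for the barrier in electronic energy above the minimum at the reactant end of the path at ωB97M-V/def2-TZVP//B3LYP-D3(BJ)/def2-SVP in the gas phase, made without this reaction, came out 5.7 kcal/mol too high. To weigh such a miss you need to know how the same procedure does elsewhere, and the count supplies a mean absolute error of 6.3 kcal/mol for the card's own estimate of the barrier in electronic energy (the median of the other members), each member left out in turn.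

What remains is the case's own result, which is a calculation of this molecule and no longer a statistic. Between the two ends of the path lies a reaction energy of 15.4 kcal/mol in electronic energy between the minima at the two ends of the path at ωB97M-V/def2-TZVP//B3LYP-D3(BJ)/def2-SVP in the gas phase. For the climb to the three-atom ring, the calculation finds a barrier of 52.7 kcal/mol in electronic energy above the minimum at the reactant end of the path at ωB97M-V/def2-TZVP//B3LYP-D3(BJ)/def2-SVP in the gas phase.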